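As drawn, `C[Si](C)(C)C/[CH:1]=[CH:8]/[O:5][CH2:4][CH:3]=[CH2:7]` is an allyl vinyl ether. O5 joins the methylene carbon C4 of the allyl part to the vinylic carbon C8. C8 is doubly bonded to C1, and C1 carries the methylene group that bears the trimethylsilyl group. On the allyl side, C4 is bonded to C3, and C3 is doubly bonded to the terminal methylene carbon C7. The silyl group thus sits one carbon away from a reacting atom, and the allyl end carries hydrogen alone.

The product `C[Si](C)(C)C[C@@H:1]([CH2:7][CH:3]=[CH2:4])[CH:8]=[O:5]` tells which bonds must change. C1-C7 forms and O5-C4 breaks. C8-O5 rises to a double bond, giving the aldehyde, and C4-C3 rises to a double bond, giving the new terminal alkene. C1-C8 drops to a single bond, and C3-C7 drops to a single bond. C1 becomes a stereocentre bearing the allyl group, the formyl group and the silylmethyl group. At the saddle point the reacting atoms form a ring of six atoms, and the calculation finds it in a chair shape.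

How high is the saddle point above the ether, and how does the figure differ from one level to another when the structures are left as they were optimised? A convention is needed before any energy is quoted: the level is B3LYP-D3(BJ)/def2-SVP in the gas phase and the energies are given in electronic energy, unless something else is named; a barrier is counted from the reactant at its lowest located minimum. At the geometry's own level the calculation yields a barrier of 25.3 kcal/mol in electronic energy above the reactant at its lowest located minimum at B3LYP-D3(BJ)/def2-SVP in the gas phase. The aldehyde side is described by a reaction energy in electronic energy between the separate, relaxed molecules of the two sides at B3LYP-D3(BJ)/def2-SVP in the gas phase that comes to -16.3 kcal/mol.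

Every other level enters as a single point on the same optimised saddle point and minima. The nearest in name is taken up at the start, and it returns a barrier of 29.0 kcal/mol in electronic energy above the reactant at its lowest located minimum at B3LYP/def2-SVP//B3LYP-D3(BJ)/def2-SVP in the gas phase. As a difference, set against B3LYP-D3(BJ)/def2-SVP, B3LYP/def2-SVP//B3LYP-D3(BJ)/def2-SVP raises the barrier, counted from the reactant at its lowest located minimum, by 3.7 kcal/mol, both in electronic energy in the gas phase. Its energy balance is a reaction energy in electronic energy between the separate, relaxed molecules of the two sides at B3LYP/def2-SVP//B3LYP-D3(BJ)/def2-SVP in the gas phase that comes to -13.4 kcal/mol.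

Next, with the basis set unchanged, comes a barrier of 28.0 kcal/mol in electronic energy above the reactant at its lowest located minimum at PBE0-D3(BJ)/def2-SVP//B3LYP-D3(BJ)/def2-SVP in the gas phase. Here set against B3LYP-D3(BJ)/def2-SVP, PBE0-D3(BJ)/def2-SVP//B3LYP-D3(BJ)/def2-SVP raises the barrier, counted from the reactant at its lowest located minimum, by 2.7 kcal/mol, both in electronic energy in the gas phase. For the two sides of the step this level has a reaction energy in electronic energy between the separate, relaxed molecules of the two sides at PBE0-D3(BJ)/def2-SVP//B3LYP-D3(BJ)/def2-SVP in the gas phase that comes to -17.0 kcal/mol.

The two remaining levels differ from the geometry's own in basis set as well. One of them furnishes a barrier of 30.5 kcal/mol in electronic energy above the reactant at its lowest located minimum at M06-2X/6-311+G(d,p)//B3LYP-D3(BJ)/def2-SVP in the gas phase. In this case set against B3LYP-D3(BJ)/def2-SVP, M06-2X/6-311+G(d,p)//B3LYP-D3(BJ)/def2-SVP raises the barrier, counted from the reactant at its lowest located minimum, by 5.2 kcal/mol, both in electronic energy in the gas phase. It is accompanied by a reaction energy in electronic energy between the separate, relaxed molecules of the two sides at M06-2X/6-311+G(d,p)//B3LYP-D3(BJ)/def2-SVP in the gas phase that comes to -16.0 kcal/mol.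

What does the final level of the series assign to this chair saddle point? The single point amounts to a barrier of 30.9 kcal/mol in electronic energy above the reactant at its lowest located minimum at ωB97M-V/def2-TZVP//B3LYP-D3(BJ)/def2-SVP in the gas phase. For this one, set against B3LYP-D3(BJ)/def2-SVP, ωB97M-V/def2-TZVP//B3LYP-D3(BJ)/def2-SVP raises the barrier, counted from the reactant at its lowest located minimum, by 5.6 kcal/mol, both in electronic energy in the gas phase. The accompanying balance is a reaction energy in electronic energy between the separate, relaxed molecules of the two sides at ωB97M-V/def2-TZVP//B3LYP-D3(BJ)/def2-SVP in the gas phase that comes to -16.8 kcal/mol.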